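`C[N:5]([Cl:1])[B-:9]1([c:6]2ccc([N+](=O)[O-])cc2)OCCO1`

The question is how high the barrier of this step is, and how that figure depends on the way it is counted. In the drawn reactant, B9 carries the formal negative charge and four groups: the two ring oxygens of its cyclic ester, N5, and a para-nitrophenyl ring attached through C6. N5 carries a methyl group, B9 and Cl1. The step as drawn is `C[N:5]([Cl:1])[B-:9]1([c:6]2ccc([N+](=O)[O-])cc2)OCCO1>>C[N:5]([B:9]1OCCO1)[c:6]1ccc([N+](=O)[O-])cc1.[Cl-:1]`.

The step drawn here, read from left to right, is a shift of carbon from boron to nitrogen with loss of chloride.

The C6-N5 bond forms, while C6-B9 and N5-Cl1 break. On the product side, nitrogen bears the methyl group, the aryl ring and a neutral boron, and chlorine has left as a free anion.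

The forecaster reasoned that the para-nitro group would withdraw electron density from the ring and lower the nucleophilicity of C6. The forecaster argued that chloride would be an excellent leaving group and that the continuum would stabilise the departing anion. The forecaster thought that boron should gain relief from its charge as it became a neutral trigonal centre. The forecaster judged that these effects would oppose each other in the barrier. The forecaster reasoned that a weak nitrogen-chlorine bond and a carbon-boron bond would give way to a strong carbon-nitrogen bond and a boron-nitrogen link with partial double-bond character. The forecaster expected a strongly negative reaction energy from that exchange of bonds.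

Now the convention for the energies: the level is ωB97M-V/def2-TZVP//B3LYP-D3(BJ)/ma-def2-SVP (with p functions on hydrogen) in a conductor-like polarizable continuum model of tetrahydrofuran, the energies are given in electronic energy and a barrier is counted from the reactant at its lowest located minimum, unless something else is named; the geometries were optimised in that medium too. The calculation places the saddle point at a barrier of 23.3 kcal/mol in electronic energy above the reactant at its lowest located minimum at ωB97M-V/def2-TZVP//B3LYP-D3(BJ)/ma-def2-SVP (with p functions on hydrogen) in a conductor-like polarizable continuum model of tetrahydrofuran. The blind forecast of 17.0 kcal/mol for the barrier in electronic energy above the reactant at its lowest located minimum at ωB97M-V/def2-TZVP//B3LYP-D3(BJ)/ma-def2-SVP (with p functions on hydrogen) in a conductor-like polarizable continuum model of tetrahydrofuran was 6.3 kcal/mol too low.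

That figure is the bare electronic energy, the first of several kinds. Zero-point energy is the vibrational energy that a molecule keeps even in its lowest vibrational state. With this term included, the step has a barrier of 22.3 kcal/mol in electronic energy with zero-point energy above the reactant at its lowest located minimum at ωB97M-V/def2-TZVP//B3LYP-D3(BJ)/ma-def2-SVP (with p functions on hydrogen) in a conductor-like polarizable continuum model of tetrahydrofuran.

Enthalpy is the next kind, and here the step shows a barrier of 22.4 kcal/mol in enthalpy above the reactant at its lowest located minimum at ωB97M-V/def2-TZVP//B3LYP-D3(BJ)/ma-def2-SVP (with p functions on hydrogen) in a conductor-like polarizable continuum model of tetrahydrofuran. Seen from the cheaper level, the barrier, counted from the reactant at its lowest located minimum, moves by 0.9 kcal/mol when enthalpy takes the place of electronic energy at B3LYP-D3(BJ)/ma-def2-SVP (with p functions on hydrogen) in a conductor-like polarizable continuum model of tetrahydrofuran: the two values count as about the same.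

Free energy comes next, with a barrier of 22.3 kcal/mol in free energy (harmonic, 1 atm) above the reactant at its lowest located minimum at ωB97M-V/def2-TZVP//B3LYP-D3(BJ)/ma-def2-SVP (with p functions on hydrogen) in a conductor-like polarizable continuum model of tetrahydrofuran. A change of standard state gives a barrier of 22.3 kcal/mol in free energy (harmonic, 1 M) above the reactant at its lowest located minimum at ωB97M-V/def2-TZVP//B3LYP-D3(BJ)/ma-def2-SVP (with p functions on hydrogen) in a conductor-like polarizable continuum model of tetrahydrofuran.

The treatment of the low modes is the next choice, and it gives a barrier of 22.1 kcal/mol in free energy (low modes after Grimme, 1 atm) above the reactant at its lowest located minimum at ωB97M-V/def2-TZVP//B3LYP-D3(BJ)/ma-def2-SVP (with p functions on hydrogen) in a conductor-like polarizable continuum model of tetrahydrofuran. With the standard state changed as well, the step has a barrier of 22.1 kcal/mol in free energy (low modes after Grimme, 1 M) above the reactant at its lowest located minimum at ωB97M-V/def2-TZVP//B3LYP-D3(BJ)/ma-def2-SVP (with p functions on hydrogen) in a conductor-like polarizable continuum model of tetrahydrofuran. The barrier, counted from the reactant at its lowest located minimum, falls by 1.2 kcal/mol when free energy (low modes after Grimme, 1 atm) takes the place of electronic energy at B3LYP-D3(BJ)/ma-def2-SVP (with p functions on hydrogen) in a conductor-like polarizable continuum model of tetrahydrofuran. For the second standard state, the barrier, counted from the reactant at its lowest located minimum, falls by 1.2 kcal/mol when free energy (low modes after Grimme, 1 M) takes the place of electronic energy at B3LYP-D3(BJ)/ma-def2-SVP (with p functions on hydrogen) in a conductor-like polarizable continuum model of tetrahydrofuran.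

What remains is the starting point of the count. The reactant is a single molecule, and the path has a minimum of its own at its reactant end. Counted from there, the climb comes to a barrier of 23.3 kcal/mol in electronic energy above the minimum at the reactant end of the path at ωB97M-V/def2-TZVP//B3LYP-D3(BJ)/ma-def2-SVP (with p functions on hydrogen) in a conductor-like polarizable continuum model of tetrahydrofuran.

The step leads to the neutral aryl amine and chloride. The step ends with a reaction energy that comes to -60.7 kcal/mol in electronic energy between the separate, relaxed molecules of the two sides at ωB97M-V/def2-TZVP//B3LYP-D3(BJ)/ma-def2-SVP (with p functions on hydrogen) in a conductor-like polarizable continuum model of tetrahydrofuran. The blind forecast of -45.0 kcal/mol for the reaction energy in electronic energy between the separate, relaxed molecules of the two sides at ωB97M-V/def2-TZVP//B3LYP-D3(BJ)/ma-def2-SVP (with p functions on hydrogen) in a conductor-like polarizable continuum model of tetrahydrofuran was 15.7 kcal/mol too high. The path yields a reaction energy that comes to -66.6 kcal/mol in electronic energy between the minima at the two ends of the path at ωB97M-V/def2-TZVP//B3LYP-D3(BJ)/ma-def2-SVP (with p functions on hydrogen) in a conductor-like polarizable continuum model of tetrahydrofuran. The same minima have a reaction energy that comes to -75.9 kcal/mol in electronic energy between the minima at the two ends of the path at B3LYP-D3(BJ)/ma-def2-SVP (with p functions on hydrogen) in a conductor-like polarizable continuum model of tetrahydrofuran.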